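Bonds to make and break in `C/[CH:6]=[N:3]\[CH:8](N)[CH:1]=O>>C[CH:6](/[N:3]=[CH:8]\N)[CH:1]=O`: C1-C6 forms and C8-C1 breaks. Reading the two sides: C1 is the formyl carbon, bonded to C8 in the reactant and to C6 in the product. C8 carries the amino group on both sides, C6 carries the methyl group on both sides, and N3 stands between them. C6-N3 drops to a single bond and C8-N3 rises to a double bond. So the formyl group moves from one carbon to the other across the nitrogen, and the carbon-nitrogen double bond shifts with it. Each of C6 and C8 keeps its one hydrogen.

At the saddle point the reacting atoms C1, C6, N3 and C8 form a ring of four atoms. That saddle point and the minima on both sides were optimised at B3LYP-D3(BJ)/def2-SVP in the gas phase; every other level below is a single point on those geometries. What does it cost to carry C1 from C8 over to C6 through that ring? What is the energy difference between the two ends? And how far do those numbers differ from level to level?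

Convention first: barriers are counted from the minimum at the reactant end of the path; unless something else is named they are given in electronic energy, in the gas phase, at B3LYP-D3(BJ)/def2-SVP. For this shift of the formyl group the calculation finds a barrier in electronic energy above the minimum at the reactant end of the path at B3LYP-D3(BJ)/def2-SVP in the gas phase that comes to 56.8 kcal/mol. The step as a whole comes with a reaction energy in electronic energy between the minima at the two ends of the path at B3LYP-D3(BJ)/def2-SVP in the gas phase that comes to -13.6 kcal/mol.

Next on my list is B3LYP/def2-SVP, the same functional name with the dispersion term left off. Here the single points yield a barrier in electronic energy above the minimum at the reactant end of the path at B3LYP/def2-SVP//B3LYP-D3(BJ)/def2-SVP in the gas phase that comes to 57.5 kcal/mol. Alongside it stands a reaction energy in electronic energy between the minima at the two ends of the path at B3LYP/def2-SVP//B3LYP-D3(BJ)/def2-SVP in the gas phase that comes to -13.1 kcal/mol. The dispersion term gets its own line in these notes: at B3LYP-D3(BJ)/def2-SVP, in electronic energy, the D3(BJ) dispersion term moves the barrier, counted from the minimum at the reactant end of the path, by 0.7 kcal/mol, which counts as about the same.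

Last comes one more set of single points on the same saddle point and minima, and they yield a barrier in electronic energy above the minimum at the reactant end of the path at M06-2X/def2-TZVP//B3LYP-D3(BJ)/def2-SVP in the gas phase that comes to 59.0 kcal/mol. Beside that comes a reaction energy in electronic energy between the minima at the two ends of the path at M06-2X/def2-TZVP//B3LYP-D3(BJ)/def2-SVP in the gas phase that comes to -11.8 kcal/mol. Going from B3LYP-D3(BJ)/def2-SVP to M06-2X/def2-TZVP//B3LYP-D3(BJ)/def2-SVP, in electronic energy in the gas phase, raises the barrier, counted from the minimum at the reactant end of the path, by 2.2 kcal/mol.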